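In `C[N+:8]([C-:2](c1cccc([N+](=O)[O-])c1)[CH:9]=[CH2:4])=[CH2:1]>>C[N:8]1[C:2](c2cccc([N+](=O)[O-])c2)=[CH:9][CH2:4][CH2:1]1`, the two carbon ends that must meet are C1 and C4. C1 is a methylene end bonded to N8, which also bears a methyl group and carries the formal positive charge. C4 is the terminal methylene of a vinyl group whose inner carbon is C9. C2 links the two branches: it carries the formal negative charge, is bonded to N8 and C9, and bears a benzene ring with a nitro group in the meta position.

As drawn, from left to right, this step is a 1,5-electrocyclisation of a C-vinyl azomethine ylide.

As drawn, C1-C4 forms, C2-C9 rises to a double bond, N8-C1 drops to a single bond and C9-C4 drops to a single bond. The product `CN1CCC=C1c1cccc([N+](=O)[O-])c1` holds a five-membered ring and bears no formal charge on its ring atoms.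

How high is the saddle point between these two ends? How far does that figure move with the kind of energy quoted, and from which minimum does the count start?

What follows is electronic energy at ωB97M-V/def2-TZVP on geometries from B3LYP-D3(BJ)/def2-SVP in the gas phase wherever nothing else is named, with each barrier counted from the reactant at its lowest located minimum. For this step the calculation has a barrier of 9.9 kcal/mol in electronic energy above the reactant at its lowest located minimum at ωB97M-V/def2-TZVP//B3LYP-D3(BJ)/def2-SVP in the gas phase. Next in the sequence of energies comes a barrier of 9.5 kcal/mol in electronic energy with zero-point energy above the reactant at its lowest located minimum at ωB97M-V/def2-TZVP//B3LYP-D3(BJ)/def2-SVP in the gas phase. The thermal correction then brings a barrier of 9.2 kcal/mol in enthalpy above the reactant at its lowest located minimum at ωB97M-V/def2-TZVP//B3LYP-D3(BJ)/def2-SVP in the gas phase. The free energy appears as a barrier of 9.6 kcal/mol in free energy (harmonic, 1 atm) above the reactant at its lowest located minimum at ωB97M-V/def2-TZVP//B3LYP-D3(BJ)/def2-SVP in the gas phase. Going from electronic energy to free energy (harmonic, 1 atm) at B3LYP-D3(BJ)/def2-SVP in the gas phase moves the barrier, counted from the reactant at its lowest located minimum, by 0.3 kcal/mol, which counts as about the same. The treatment of low modes is a further choice, and it gives a barrier of 9.7 kcal/mol in free energy (low modes after Grimme, 1 atm) above the reactant at its lowest located minimum at ωB97M-V/def2-TZVP//B3LYP-D3(BJ)/def2-SVP in the gas phase.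

The standard state of a dissolved species is the reference concentration at which its free energy is quoted. Taken at that reference, the saddle point carries a barrier of 9.6 kcal/mol in free energy (harmonic, 1 M) above the reactant at its lowest located minimum at ωB97M-V/def2-TZVP//B3LYP-D3(BJ)/def2-SVP in the gas phase, and beside it a barrier of 9.7 kcal/mol in free energy (low modes after Grimme, 1 M) above the reactant at its lowest located minimum at ωB97M-V/def2-TZVP//B3LYP-D3(BJ)/def2-SVP in the gas phase.

From where is the climb counted? All the barriers so far share the zero named at the outset. The minimum at the reactant end of the path is a starting point of its own, and from it the calculation has a barrier of 7.1 kcal/mol in electronic energy above the minimum at the reactant end of the path at ωB97M-V/def2-TZVP//B3LYP-D3(BJ)/def2-SVP in the gas phase.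

The ring then stands closed. The step ends with a -48.3 kcal/mol reaction energy in electronic energy between the minima at the two ends of the path at ωB97M-V/def2-TZVP//B3LYP-D3(BJ)/def2-SVP in the gas phase. The geometry method shows a -40.5 kcal/mol reaction energy in electronic energy between the minima at the two ends of the path at B3LYP-D3(BJ)/def2-SVP in the gas phase.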